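`C[C@@:8]1(c2c(F)c(F)c(F)c(F)c2F)[CH:9]=[CH:2][O:1]1>>C/[C:8](c1c(F)c(F)c(F)c(F)c1F)=[CH:9]/[CH:2]=[O:1]`

`C[C@:8]1(F)[CH:9]=[CH:2][O:1]1>>C/[C:8](F)=[CH:9]/[CH:2]=[O:1]`

The two reactions drawn here belong to one class: read from left to right, each is a four-electron ring opening of a 2H-oxete.

The pentafluorophenyl member and the fluoro member start from the same four-membered ring, and each has a methyl group on the same ring carbon. The ring runs O1, C2, C9, C8 and back to O1. C2 and C9 each carry one hydrogen and are joined by the ring's double bond. O1 is bonded to C2 and to C8. C8 is the saturated ring carbon, and it holds the methyl group and one other group.

In both reactions one bond breaks, O1-C8, and the ring opens. O1-C2 rises to a double bond, C2-C9 drops to a single bond, and C9-C8 rises to a double bond. No bond forms between atoms that were apart in the reactant.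

The one group that is changed stands on C8, so it sits directly on a reacting atom: C8 loses its bond to O1 and ends up doubly bonded to C9. In the pentafluorophenyl member that group is a benzene ring with fluorine on all five free positions, attached to C8 through a ring carbon. In the fluoro member it is a lone fluorine atom, bonded straight to C8.

The products are open-chain unsaturated aldehydes, with C2 as the aldehyde carbon and O1 as its oxygen. C8 keeps the methyl group and the changed group.

Which barrier is the lower is said only for gaps over 1.0 kcal/mol; the kind of energy and the level stay the same throughout: electronic energy, at B3LYP-D3(BJ)/def2-SVP; either member's barrier starts from the reactant at its lowest located minimum; one set of geometries, from the gas phase, serves both media.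

In the gas phase, the pentafluorophenyl member has a barrier of 23.9 kcal/mol and the fluoro member one of 25.4 kcal/mol, a gap of 1.5 kcal/mol with the pentafluorophenyl member as the lower.

In a conductor-like polarizable continuum model of acetonitrile one finds a barrier of 22.3 kcal/mol for the pentafluorophenyl member and of 23.4 kcal/mol for the fluoro member; the pentafluorophenyl member's is the lower by 1.1 kcal/mol.

The barriers move by -1.6 kcal/mol for the pentafluorophenyl member and by -2.0 kcal/mol for the fluoro member between the gas phase and the conductor-like model of acetonitrile: the gap (the fluoro member's barrier less the pentafluorophenyl member's) goes from +1.5 kcal/mol to +1.1 kcal/mol and so moves by 0.4 kcal/mol.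

Across 368 counted pairs of 264 reactions in this class, a barrier's move has a median size of 1.8 kcal/mol, a gap's move one of 0.4 kcal/mol, and eight of ten gaps move by no more than 0.9 kcal/mol; the order that is called in the gas phase, in 296 pairs, stands in the conductor-like model of acetonitrile in 287, is turned round in none and is too close to call in 9; the count holds this pair too.

Where a further pair of the class comes in, the gap in the gas phase stands for the gap in the conductor-like model of acetonitrile, give or take 0.9 kcal/mol in eight cases of ten; the barriers themselves move at least twice as far: 1.8 kcal/mol in the median against 0.4 kcal/mol; what is counted is how the change of medium carries through a pair, not the error of the continuum model.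

Here the gap moves by 0.4 kcal/mol and so lies within the 0.9 kcal/mol that eight of ten keep; and the order stands: the lower barrier is the pentafluorophenyl member's in the gas phase and in the conductor-like model of acetonitrile.

How often such an estimate holds was counted on some computed cases of the class; for further cases it may hold less often.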